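The ketone `C[Si](C)(C)C[C@H:1]1[CH2:4][CH2:9][C:2]1=O` is built on a four-membered ring and carries a single substituent, a trimethylsilylmethyl group. That group stands on C1, the ring carbon beside the carbonyl carbon C2. A methylene group lies between silicon and C1, and three methyl groups complete the silicon centre. The remaining ring atoms, C4 and C9, are plain methylene carbons: C4 is bonded to C1, and C9 to C2.

Two opposite pairs of ring bonds can be cut, and the fork lies in that choice. One path, `C[Si](C)(C)C[C@H:1]1[CH2:4][CH2:9][C:2]1=O>>C[Si](C)(C)C[CH:1]=[C:2]=O.[CH2:4]=[CH2:9]`, breaks C1-C4 and C9-C2. C1 and C2 stay joined in a ketene that keeps the silylmethyl group, while C4 and C9 leave as ethylene. The rival path, `C[Si](C)(C)C[C@H:1]1[CH2:4][CH2:9][C:2]1=O>>C[Si](C)(C)C[CH:1]=[CH2:4].O=[C:2]=[CH2:9]`, breaks C9-C4 and C1-C2. Here C2 and C9 stay joined and leave as the parent ketene, while C1 and C4 remain joined in an alkene bearing the silylmethyl group. Both paths start from the same ring, so the reactant is common to them, and they differ in which fragment retains the substituent.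

The forecaster pictured both paths as polar fragmentations with the carbonyl-bearing fragment taking on negative character. It reasoned that the alkene-side carbon losing that fragment would take on positive character. On the loss of the parent ketene that carbon would be C1. The forecaster argued that silicon beta to such a centre would stabilise it strongly. On the loss of a substituted ketene the positive character should fall on the unsubstituted C4, and the silylmethyl group at C1 would give no comparable help. The forecaster judged that product stability would point the same way, with the substituted alkene gaining more than a substituted ketene would. The forecaster expected that the loss of the parent ketene would have the lower barrier, and that a clear gap would separate the two barriers.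

For the energies that now enter, unless something else is named, an energy here is an electronic energy at ωB97M-V/def2-TZVP on geometries from B3LYP-D3(BJ)/def2-SVP in the gas phase, and a barrier is counted from the reactant at its lowest located minimum. Concerning direction, the blind forecast that the loss of the parent ketene path would have the lower barrier does not hold: the barrier in electronic energy above the reactant at its lowest located minimum at ωB97M-V/def2-TZVP//B3LYP-D3(BJ)/def2-SVP in the gas phase on the loss of a substituted ketene path, 53.0 kcal/mol, is lower than that on the loss of the parent ketene path, 56.2 kcal/mol. The blind forecast of 4.0 kcal/mol for the gap by which the loss of the parent ketene path would lie below the other, both barriers taken in electronic energy above the reactant at its lowest located minimum at ωB97M-V/def2-TZVP//B3LYP-D3(BJ)/def2-SVP in the gas phase, came out 7.2 kcal/mol too large.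

Two ring bonds break on each path, and the questions at each saddle point are how long they have become and how far their bond orders have moved. For that second question, by bond order is meant the Wiberg bond order in the IAO basis, at B3LYP-D3(BJ)/def2-SVP. Geometry comes next: the optimised structure has lengths of 2.65 Å for C1-C4 and 1.81 Å for C9-C2 at the transition state of the loss of a substituted ketene path. By bond order, C1-C4 stands at 77% of its change in bond order, and C9-C2 stands at 45% of its change in bond order. The other path has a saddle point of its own, with lengths of 2.46 Å for C9-C4 and 1.76 Å for C1-C2 at the transition state of the loss of the parent ketene path. There, C9-C4 stands at 66% of its change in bond order, and C1-C2 stands at 38% of its change in bond order.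

In the calculation, the loss of a substituted ketene path is favoured over the loss of the parent ketene path, of the paths computed, and the barrier in electronic energy above the reactant at its lowest located minimum at ωB97M-V/def2-TZVP//B3LYP-D3(BJ)/def2-SVP in the gas phase of the loss of the parent ketene path lies 3.2 kcal/mol above that of the loss of a substituted ketene path.

Two questions remain about the saddle points themselves: the sequence of the ring bonds, and the position of each structure along its path. On the sequence, C1-C4 is further along than C9-C2 at the transition state of the loss of a substituted ketene path, and at the transition state of the loss of the parent ketene path, C1-C2 is less advanced than C9-C4. On position, the transition state of the loss of a substituted ketene path is late, and the transition state of the loss of the parent ketene path is central.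

The relaxed fragments offer a separate comparison. Turning to the products, the reaction energy in electronic energy between the separate, relaxed molecules of the two sides at ωB97M-V/def2-TZVP//B3LYP-D3(BJ)/def2-SVP in the gas phase on the loss of the parent ketene path, 26.0 kcal/mol, is lower than that on the loss of a substituted ketene path, 31.0 kcal/mol. One last comparison of barriers remains: the barrier in electronic energy above the reactant at its lowest located minimum at B3LYP-D3(BJ)/def2-SVP in the gas phase on the loss of a substituted ketene path, 49.3 kcal/mol, is lower than that on the loss of the parent ketene path, 52.8 kcal/mol.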